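An acetyl group, two methyl-bearing carbons' worth of substitution and a fluorinated phenyl ring surround the reacting atoms in `C[C:7](=O)[O:4]/[C:8](C)=[CH:6]\[C:2](c1cccc(F)c1)=[O:9]>>C[C:7](=O)[O:9]/[C:2](c1cccc(F)c1)=[CH:6]\[C:8](C)=[O:4]`. The step drawn here, read from left to right, is a 1,5-shift of an acyl group between the two oxygens of an enol ester of a 1,3-dicarbonyl compound. In the reactant, the acyl carbon C7 carries a methyl group and a carbonyl oxygen, and its remaining bond runs to O4. O4 is the ester oxygen and links C7 to C8. C8 carries a methyl group and stands in a double bond to C6, a carbon with one hydrogen. C6 is joined by a single bond to C2, the ketone carbon, which carries the phenyl ring and a double bond to O9. The fluorine stands meta to the ring carbon attached to C2, and no bond of the ring is among those that change. As drawn, O4 and C2 stand cis across the C6-C8 double bond, and no atom bears a formal charge. The chain from O4 to O9 runs through C8, C6 and C2, five atoms in all, with an oxygen at each end. C7 is the atom that changes partner: O9-C7 forms and O4-C7 breaks. Along the chain, C2-C6 rises to a double bond and C8-O4 rises to a double bond, while O9-C2 drops to a single bond and C6-C8 drops to a single bond. What is new in the product, `C[C:8](=[O:4])/[CH:6]=[C:2](\[O:9][C:7](C)=O)c1cccc(F)c1`, is the ester link through O9 on C2, which now bears the enol double bond to C6, and a ketone at C8, with O4 as its carbonyl oxygen. On geometries from B3LYP-D3(BJ)/def2-SVP throughout: electronic energies in the gas phase, with barriers from the reactant at its lowest located minimum. Between B3LYP-D3(BJ)/def2-SVP and ωB97M-V/def2-TZVP this step's barrier moves by +1.8 kcal/mol: from 12.0 kcal/mol to 13.8 kcal/mol. The class's own record, 160 steps computed alike: a median move of +1.8 kcal/mol, eight of ten from +1.0 kcal/mol to +2.9 kcal/mol: this step lies inside that span. A next step of this class computed alike: its barrier at B3LYP-D3(BJ)/def2-SVP plus the class's median, give or take 1.1 kcal/mol, is what to expect at ωB97M-V/def2-TZVP: it held in eight of ten or more of these steps. Held against this step: the sum, 13.8 kcal/mol, lies 0.0 kcal/mol from the barrier at ωB97M-V/def2-TZVP, 13.8 kcal/mol: inside the allowance.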